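Start with the groups that sit on the reacting atoms in this reaction as drawn: `CC(=O)[N-:8][N+:7](C)=[CH2:3].CN(C)[CH:2]=[CH2:1]>>CC(=O)[N:8]1[N:7](C)[CH2:3][C@H:2](N(C)C)[CH2:1]1`. As drawn, from left to right, this step is a 1,3-dipolar cycloaddition of an azomethine imine to an alkene. What do you see on the left-hand molecule, `[CH2:3]=[N+:7](C)[N-:8]C(C)=O`? You see a chain of three atoms: C3, N7 and N8. C3 is a methylene end, doubly bonded to N7. N7 carries a methyl group and a formal positive charge. N8 carries an acetyl group and a formal negative charge, and a single bond joins it to N7. The two ends of this chain are C3 and N8, on either side of N7.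

And the partner, `[CH2:1]=[CH:2]N(C)C`? Its two alkene carbons differ. C1 is a bare methylene end with two hydrogens. C2 bears one hydrogen and a dimethylamino group, attached through its nitrogen.

Which atoms meet? The labels tell you: C3 pairs with C2, and N8 pairs with C1. Two bonds form, C3-C2 and N8-C1. Two further bonds change their order: C3-N7 drops to a single bond, and C2-C1 drops to a single bond. No atom leaves either molecule.

What is new in the product, `CC(=O)[N:8]1[CH2:1][C@@H:2](N(C)C)[CH2:3][N:7]1C`? It has a five-membered ring made of N8, N7, C3, C2 and C1, and the formal charges are gone. N8 keeps its acetyl group and N7 its methyl group. C2 is now a stereocentre, drawn in one configuration, and it bears the dimethylamino group.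

The geometries come from B3LYP-D3(BJ)/def2-SVP; the barriers, electronic energies in the gas phase, count from the separated molecules. +4.3 kcal/mol: by so much this step's barrier moves from B3LYP-D3(BJ)/def2-SVP, 13.9 kcal/mol, to B3LYP-D3(BJ)/def2-TZVP, 18.2 kcal/mol. The class's own record, 95 steps computed alike: a median move of +4.2 kcal/mol, eight of ten from +3.5 kcal/mol to +5.0 kcal/mol: this step lies inside that span. What to allow for on a next step of this class computed alike: 0.8 kcal/mol around the barrier at B3LYP-D3(BJ)/def2-SVP with the class's median added, as in eight of ten or more of these steps. For this step the sum is 18.1 kcal/mol and the barrier at B3LYP-D3(BJ)/def2-TZVP 18.2 kcal/mol: 0.1 kcal/mol apart, within the allowance.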